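`FC(F)(F)[C:2]#[N+:7][S-:5].CN(C)C(=O)[C:8]#[N:6]`

Bonds to make: C2-N6 and S5-C8, both new on the right-hand side of `FC(F)(F)[C:2]#[N+:7][S-:5].CN(C)C(=O)[C:8]#[N:6]>>CN(C)C(=O)[c:8]1[s:5][n:7][c:2](C(F)(F)F)[n:6]1`. The step drawn here, read from left to right, is a 1,3-dipolar cycloaddition of a nitrile sulfide to a nitrile.

Bonds to break: none as drawn, since every atom pair bonded on the left is still bonded on the right. C2-N7 and N6-C8 are drawn triple on the left, though, and each is a ring bond on the right.

Left-hand partner one is the nitrile sulfide, a chain of C2, N7 and S5. C2 carries a trifluoromethyl group and is triple-bonded to N7, which bears a formal plus and is singly bonded to S5, which bears a formal minus. S5 has no other substituent.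

Partner two is a nitrile too, with N6 as its bare end and C8 attached to the carbonyl carbon of a dimethylamide group.

The product is a neutral five-membered ring of one sulfur, two nitrogens and two carbons, with no formal charges left. Its atoms run S5, N7, C2, N6, C8 and back to S5. The sulfur end of the dipole ends up on the nitrile carbon, and C2 on the nitrile nitrogen. Each new bond joins a carbon bearing a substituent to a ring heteroatom bearing none.

The comparison is of electronic energies in the gas phase; only the level of the energy changes: the geometries are those of B3LYP-D3(BJ)/def2-SVP; each reaction energy is taken between the separate, relaxed molecules of the two sides. This step's reaction energy reads -63.2 kcal/mol at B3LYP-D3(BJ)/def2-SVP and -59.9 kcal/mol at B3LYP-D3(BJ)/def2-TZVP: a shift of +3.3 kcal/mol. Over 61 counted steps of this class, the shift has a median of +3.3 kcal/mol, eight of ten from +2.6 kcal/mol to +4.0 kcal/mol; this step is among those counted and lies inside that span. On a further step of the class, the class's rule gives its reaction energy at B3LYP-D3(BJ)/def2-TZVP as the one at B3LYP-D3(BJ)/def2-SVP plus 3.3 kcal/mol, with a margin of 0.7 kcal/mol, as far as that span reaches from the median; what the margin covers is the shift's spread among the counted steps, not the error of either level. On this step -63.2 kcal/mol plus 3.3 kcal/mol gives -59.9 kcal/mol, which is the value computed at B3LYP-D3(BJ)/def2-TZVP to the tenth.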